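I start with what is drawn. The reactant is `c1ccc([C@@H:2]([O:7][CH:1]=[CH2:8])[CH:3]=[CH2:4])nc1`. C2 carries a pyridyl ring, joined through the ring carbon next to the nitrogen. C2 also bears the ether oxygen O7 and the vinyl group C3, C4. On the other side of O7 sits a second vinyl group, C1 and C8. The product is `c1ccc(/[CH:2]=[CH:3]/[CH2:4][CH2:8][CH:1]=[O:7])nc1`, an aldehyde with its alkene next to the pyridyl ring.

Now the bonds. C8-C4 forms. O7-C2 breaks. C1-O7 rises to a double bond. C2-C3 rises to a double bond. C8-C1 drops to a single bond, and C3-C4 drops to a single bond. The six reacting atoms make a ring at the transition state, and its shape is a chair.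

What would one expect from the structures alone? The forecaster reasoned that positive character would develop at C2 as the oxygen leaves. It thought the ring on C2 would stabilise that charge by conjugation. It reasoned that the ring nitrogen would moderate this help. The barrier was expected to come out under that of the unsubstituted parent. For the reaction energy, the forecaster reasoned that making a carbonyl group should release energy, and that the new alkene's conjugation with the ring should add to it.

I need a convention before any energy: the level is ωB97M-V/def2-TZVP//B3LYP-D3(BJ)/def2-SVP in the gas phase and the energies are given in electronic energy, unless something else is named; a barrier is counted from the reactant at its lowest located minimum. For the climb to the saddle point I get a barrier in electronic energy above the reactant at its lowest located minimum at ωB97M-V/def2-TZVP//B3LYP-D3(BJ)/def2-SVP in the gas phase that comes to 31.8 kcal/mol. On the height of this step, the blind forecast of 27.0 kcal/mol for the barrier in electronic energy above the reactant at its lowest located minimum at ωB97M-V/def2-TZVP//B3LYP-D3(BJ)/def2-SVP in the gas phase lies 4.8 kcal/mol under the calculated value. Across the whole step I find a -19.2 kcal/mol reaction energy in electronic energy between the separate, relaxed molecules of the two sides at ωB97M-V/def2-TZVP//B3LYP-D3(BJ)/def2-SVP in the gas phase. The blind forecast of -20.0 kcal/mol for the reaction energy in electronic energy between the separate, relaxed molecules of the two sides at ωB97M-V/def2-TZVP//B3LYP-D3(BJ)/def2-SVP in the gas phase lies 0.8 kcal/mol under the calculated value and counts as a hit.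

Next, the starting point of the count. The path's own end gives a barrier in electronic energy above the minimum at the reactant end of the path at ωB97M-V/def2-TZVP//B3LYP-D3(BJ)/def2-SVP in the gas phase that comes to 29.2 kcal/mol.

Then the level of theory, on the same geometries: with the saddle point and the minima on both sides kept as optimised at B3LYP-D3(BJ)/def2-SVP, the barrier in electronic energy above the reactant at its lowest located minimum in the gas phase comes to 25.0 kcal/mol at B3LYP-D3(BJ)/def2-SVP, 24.1 kcal/mol at B3LYP/6-31G(d), 23.1 kcal/mol at B3LYP-D3(BJ)/def2-TZVP, 32.9 kcal/mol at M06-2X/6-31G(d) and 31.8 kcal/mol at ωB97M-V/def2-TZVP. Two shifts I note. Set against B3LYP-D3(BJ)/def2-SVP, B3LYP-D3(BJ)/def2-TZVP//B3LYP-D3(BJ)/def2-SVP lowers the barrier, counted from the reactant at its lowest located minimum, by 1.9 kcal/mol, both in electronic energy in the gas phase. Set against B3LYP-D3(BJ)/def2-SVP, M06-2X/6-31G(d)//B3LYP-D3(BJ)/def2-SVP raises the barrier, counted from the reactant at its lowest located minimum, by 7.9 kcal/mol, both in electronic energy in the gas phase.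

The medium comes at the end. Going from the gas phase to the SMD (solvation model based on density) continuum model of toluene at B3LYP-D3(BJ)/def2-SVP, in electronic energy, lowers the barrier, counted from the reactant at its lowest located minimum, by 1.6 kcal/mol. Going from the gas phase to the SMD (solvation model based on density) continuum model of acetonitrile at B3LYP-D3(BJ)/def2-SVP, in electronic energy, lowers the barrier, counted from the reactant at its lowest located minimum, by 2.5 kcal/mol.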